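The question is which bonds change in the step `FC(F)(F)[C:9](=[O:7])[O:8][CH2:1][CH2:3]C(F)(F)F>>FC(F)(F)[C:9]([OH:7])=[O:8].FC(F)(F)[CH:3]=[CH2:1]`, and what margin a further step of its class calls for. The bond H3-O7 has to be made, and the bonds H3-C3 and C1-O8 have to be broken. The step drawn here, read from left to right, is an ester pyrolysis (syn elimination of an acid from a carboxylic or carbonic ester). On the left stands a single molecule, `[O:7]=[C:9]([O:8][CH2:1][CH2:3]C(F)(F)F)C(F)(F)F`, the trifluoroacetate ester of a three-carbon alcohol whose chain ends in a trifluoromethyl group. On the right stand two molecules: trifluoroacetic acid, `[O:8]=[C:9]([OH:7])C(F)(F)F`, and an alkene with a trifluoromethyl group on one of its double-bond carbons, `[CH2:1]=[CH:3]C(F)(F)F`. In the ester, the carbonyl carbon C9 is doubly bonded to O7, singly bonded to O8, and bears a trifluoromethyl group. O8 links C9 to the methylene carbon C1, which is bonded to C3. C3 is a second methylene carbon and bears H3, a further hydrogen and the other trifluoromethyl group. In the acid, O7 is the hydroxyl oxygen carrying the former H3; C9-O7 drops to a single bond and O8-C9 rises to a double bond. In the alkene, C3-C1 rises to a double bond, with two hydrogens on C1. The six atoms H3, C3, C1, O8, C9 and O7 form the ring of the transition state. One set of geometries, optimised at B3LYP-D3(BJ)/def2-SVP, serves both levels; a reaction energy is the difference between the separate, relaxed molecules of the two sides; the comparison is of electronic energies in the gas phase. The reaction energy of this step is 19.2 kcal/mol at B3LYP/def2-SVP, 23.5 kcal/mol at B3LYP-D3(BJ)/def2-SVP; that is a shift of +4.3 kcal/mol. Within the class, over 220 counted steps, the shift has its median at +4.8 kcal/mol; +3.9 kcal/mol to +6.5 kcal/mol holds eight of ten; this step is among those counted and lies inside that span. For a further step of this class, the estimate of the reaction energy at B3LYP-D3(BJ)/def2-SVP is the value at B3LYP/def2-SVP plus 4.8 kcal/mol, usually to within 1.7 kcal/mol, that span's farthest reach from its median; the margin tells how well the one level can stand in for the other in this class, not how accurate either is. For this step the rule yields 19.2 kcal/mol plus 4.8 kcal/mol, that is 24.0 kcal/mol, where B3LYP-D3(BJ)/def2-SVP gives 23.5 kcal/mol; 0.5 kcal/mol apart, inside the margin.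

How often such an estimate holds was counted on some computed cases of the class; for further cases it may hold less often.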